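What the forecaster could see were the drawn structures and the bonds that change; what it could not see was any number from the calculation. The reaction as drawn is `C[C:5]#[N+:8][CH2-:6].C[C:7]#[C:2]c1ccc(F)cc1>>C[C:5]1=[N:8][CH2:6][C:2](c2ccc(F)cc2)=[C:7]1C`. As drawn, from left to right, this step is a 1,3-dipolar cycloaddition of a nitrile ylide to an alkyne. Partner A is `[CH2-:6][N+:8]#[C:5]C`, which bears C5, C6 and N8, and partner B is `C[C:7]#[C:2]c1ccc(F)cc1`, which bears C2 and C7.

In partner A, C5 carries a methyl group and is joined to C6 through N8. In partner B, C7 carries a methyl group and C2 carries the fluorophenyl ring. Two bonds form, C5-C7 and C6-C2. C7-C2 is drawn triple in partner B and double in the product, and C5-N8 is drawn triple in partner A and double in the product. The product as drawn holds a five-membered ring.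

The forecaster reasoned that partner A should have a high-lying filled orbital. It expected donation from that orbital into the empty orbital of partner B to be the leading interaction. The forecaster judged that the alkyne should be only moderately activated by its fluorophenyl ring. It thought the methyl group on C7 would be mildly donating. Such an interaction would give a low barrier, and the forecaster guessed a value on those terms. The forecaster argued, probably mistakenly, that C6 should be the more nucleophilic end of partner A; in a simple nitrile ylide that end is usually the nitrile carbon, here C5. The forecaster expected C6 to pair with C2, where it thought the aryl ring could spread developing charge; that reason is probably mistaken too, since attack at C2 would build charge mainly on C7, away from the ring. On the forecaster's reasoning, that contact should be the shorter of the two forming bonds at the transition state. The forecaster expected C5-C7 to trail it and to stay the longer contact. The forecaster concluded that the transition state should lie early, with both contacts still long and the reactants only slightly distorted.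

The calculation can be read in a similar order: first the geometry, then the bonds, then the orbitals, and then the energy. It locates a saddle point with a single imaginary frequency of 320i cm-1, and the path has a single stage. The optimised structure has C5-C7 at 2.36 Å at the transition state. The forecast of 2.55 Å for C5-C7 came out 0.19 Å too long. For the other forming bond, the structure has C6-C2 at 2.57 Å. The forecast of 2.25 Å for C6-C2 came out 0.32 Å too short. The product end of the path has C5-C7 at 1.48 Å at the product end of the path and C6-C2 at 1.51 Å.

The next question is how far the bonds have come. Here the charges are IAO charges and the bond orders are of Wiberg's kind, in the IAO basis, at B3LYP-D3(BJ)/def2-SVP. The saddle point carries a bond order of 0.23 for C5-C7 at the transition state and a bond order of 0.17 for C6-C2. Beside them stands a bond order of 2.51 for C7-C2. C5-C7 has covered 21% of the way to its product bond order, and C6-C2 has covered 17% of the way to its product bond order. On average the two forming bonds stand at 19% of their change in bond order. At the transition state, C5-C7 and C6-C2 are about equally far along, with a synchronicity of 0.88 at the transition state. As to where the saddle point lies on the path, the blind forecast that the transition state would be early holds: the saddle point is early.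

Turning to the frontier orbitals, the gap from the HOMO of partner B to the LUMO of partner A at B3LYP-D3(BJ)/def2-SVP, 6.1 eV, is larger than the gap from the HOMO of partner A to the LUMO of partner B at B3LYP-D3(BJ)/def2-SVP, 4.5 eV. Partner A has given up 0.15 e of charge at the transition state, and partner B has taken up 0.15 e of charge at the transition state.

The energy of the step remains. For the energies, the level is ωB97M-V/def2-TZVP//B3LYP-D3(BJ)/def2-SVP in the gas phase and the energies are given in electronic energy, unless something else is named; a barrier is counted from the separated molecules. The step as a whole comes to a reaction energy of -94.9 kcal/mol in electronic energy between the separate, relaxed molecules of the two sides at ωB97M-V/def2-TZVP//B3LYP-D3(BJ)/def2-SVP in the gas phase. The effect of a surrounding medium can be taken up next. Going from the gas phase to the SMD (solvation model based on density) continuum model of acetonitrile at B3LYP-D3(BJ)/def2-SVP, in electronic energy, raises the barrier, counted from the separated molecules, by 1.9 kcal/mol. For the second solvent, going from the gas phase to the SMD (solvation model based on density) continuum model of toluene at B3LYP-D3(BJ)/def2-SVP, in electronic energy, raises the barrier, counted from the separated molecules, by 1.7 kcal/mol. Among the methods, keeping the structures of the saddle point and of the minima on both sides as B3LYP-D3(BJ)/def2-SVP gave them, the barrier in electronic energy above the separated molecules in the gas phase is 7.0 kcal/mol at B3LYP-D3(BJ)/def2-SVP, 10.4 kcal/mol at M06-2X/def2-TZVP, 7.4 kcal/mol at PBE0-D3(BJ)/def2-TZVP, 11.2 kcal/mol at ωB97X-D/def2-TZVP and 10.0 kcal/mol at ωB97M-V/def2-TZVP. The blind forecast of 9.5 kcal/mol for the barrier in electronic energy above the separated molecules at ωB97M-V/def2-TZVP//B3LYP-D3(BJ)/def2-SVP in the gas phase came out 0.5 kcal/mol too low, which counts as a hit.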